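`O=C(C(F)(F)F)[C:1]#[N+:9][S-:6].c1csc([CH:4]=[O:3])c1`

A carbonyl group bearing a trifluoromethyl group sits on C1, and a thiophene ring sits on C4, in the reaction `O=C(C(F)(F)F)[C:1]#[N+:9][S-:6].c1csc([CH:4]=[O:3])c1>>O=C(C(F)(F)F)[C:1]1=[N:9][S:6][O:3][C@H:4]1c1cccs1`. The step drawn here, read from left to right, is a 1,3-dipolar cycloaddition of a nitrile sulfide to a carbonyl group. This way round is one of two ways in which these two partners could add; calculation alone does not settle which way such partners take in an experiment. The first molecule, `O=C([C:1]#[N+:9][S-:6])C(F)(F)F`, is the nitrile sulfide: C1 is triply bonded to N9, N9 is bonded to S6, and the drawing places a formal positive charge on N9 and a formal negative charge on S6. The second molecule, `[O:3]=[CH:4]c1cccs1`, is an aldehyde: C4 is doubly bonded to O3 and stands on the ring carbon next to the thiophene sulfur. The product, `O=C([C:1]1=[N:9][S:6][O:3][C@H:4]1c1cccs1)C(F)(F)F`, is a single molecule that holds every atom of both partners, and it contains a five-membered ring built from C1, N9, S6, O3 and C4. Two bonds are new on the product side. C1-C4 forms between the nitrile carbon and the aldehyde carbon, and S6-O3 forms between the sulfur and the aldehyde oxygen. C4-O3 drops to a single bond. C1-N9, drawn triple in the nitrile sulfide, is drawn double in the product, and it is the one double bond of the new ring. The product is drawn with no formal charges. The new C1-C4 bond places the two substituent groups on neighbouring ring atoms. C4 is a stereocentre in the product, and the drawing gives it one configuration. In this class two molecules become one; both reaction energies are taken between the separate, relaxed molecules of the two sides, the reactant side's energy being taken off the product side's; energies, geometries and harmonic frequencies alike come from B3LYP-D3(BJ)/def2-SVP, gas phase; free energies are for ideal gases at 298.15 K, each species at 1 atm. This step's reaction energy: -16.0 kcal/mol in electronic energy, 1.2 kcal/mol in free energy; the correction is +17.2 kcal/mol. The entropy term alone comes to +15.2 kcal/mol: the product is one molecule where two moved and turned freely, and that motion is now vibration; the rest of the correction, +2.0 kcal/mol, is zero-point energy and thermal enthalpy. Over all 22,021 computed steps in which two molecules become one, whatever their class, none larger than 28 non-hydrogen atoms, the corrections have their median at +18.1 kcal/mol; +16.1 kcal/mol to +19.7 kcal/mol holds four in five; for a step whose class is not counted, that gives: electronic reaction energy plus 18.1 kcal/mol, margin 2.0 kcal/mol. The margin is too narrow for some kinds of joining, though, whose correction is only about 15 kcal/mol. Within the class, over 63 counted steps, the correction has its median at +17.1 kcal/mol; +15.7 kcal/mol to +18.1 kcal/mol holds four of five; this step lies inside that range. Knowing the class sharpens the estimate: add 17.1 kcal/mol to the electronic reaction energy of a further step to reach the one in free energy, margin 1.4 kcal/mol (how far that range reaches from its median); the margins told here describe the correction's spread, not the reaction energy's accuracy. The coarser rule, worked on this step, gives 2.1 kcal/mol where the calculation has 1.2 kcal/mol: 0.9 kcal/mol apart, inside the coarser rule's margin of 2.0 kcal/mol. By the class's median, -16.0 kcal/mol plus 17.1 kcal/mol, the estimate for this step is 1.1 kcal/mol: a gap of 0.1 kcal/mol to the computed 1.2 kcal/mol, inside the class's margin of 1.4 kcal/mol; here the class's rule comes nearer. B3LYP-D3(BJ)/def2-SVP puts this step's electronic reaction energy too high: on the same geometries ωB97M-V/def2-TZVP gives -30.6 kcal/mol. In free energy that makes -13.4 kcal/mol, which is downhill, not uphill.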